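The bonds to be made in `C[c:9]1[n:8][cH:6][cH:7][n:3][n:10]1.C[Se][CH:1]=[CH2:4]>>C[Se][C@@H:1]1[C@H:7]2[CH:6]=[N:8][C@:9](C)([N:10]=[N:3]2)[CH2:4]1` are C9-C4 and C7-C1, and seven bonds between atoms already joined change order. The step drawn here, read from left to right, is a Diels-Alder reaction of an azine with an alkene.

The azine is `C[c:9]1[n:8][cH:6][cH:7][n:3][n:10]1`, a six-membered ring of three nitrogen and three carbon atoms, read around as C9, N8, C6, C7, N3, N10. N3 and N10 are neighbours. C9 carries a methyl group and stands between N8 and N10, while C6 and C7 each carry one hydrogen. The alkene is `[CH2:4]=[CH:1][Se]C`: C1 carries one hydrogen and a selenium atom that bears a methyl group, and C4 is a methylene end. The new bonds join C9 and C7, opposite atoms of the azine ring, to the two alkene carbons, C4 to C9 and C1 to C7.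

No bond breaks outright. In the azine ring, C9-N10, N3-C7, C9-N8 and C6-C7 each drop to a single bond, while N10-N3 and N8-C6 each rise to a double bond. C4-C1 drops to a single bond.

The product is bicyclic, with C7 and C9 as bridgeheads joined by three links of two atoms each: N3 and N10, C6 and N8, C1 and C4. C7 now bears C1 and keeps its hydrogen, C9 bears C4 and keeps its methyl group, and C1 and C4 are saturated carbons. The product is drawn as one stereoisomer, with stereocentres at C1, C7 and C9.

Barriers from the separated molecules, in electronic energy, in the gas phase, on geometries optimised at B3LYP-D3(BJ)/def2-SVP. The barrier of this step: 21.0 kcal/mol at M06-2X/def2-TZVP; 21.0 kcal/mol at ωB97M-V/def2-TZVP; the move, 0.0 kcal/mol. Of its class 221 steps are computed alike: for them that move has a median of +0.3 kcal/mol, and eight of ten lie between -0.1 kcal/mol and +0.6 kcal/mol: this step lies inside that span. A small median move, +0.3 kcal/mol: on a next step of this class computed alike allow for 0.4 kcal/mol around the barrier at M06-2X/def2-TZVP with the median added: so near the sum came to the barrier at ωB97M-V/def2-TZVP in eight of ten or more of these steps. On this step itself 21.0 kcal/mol with the median added gives 21.3 kcal/mol, 0.3 kcal/mol from the 21.0 kcal/mol at ωB97M-V/def2-TZVP: within that allowance.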